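`N#Cc1cccc(/[CH:9]=[CH:5]/[O:2][CH2:6][C:4]#[CH:7])c1`

An aryl ring bearing a cyano group sits on C9, one end of the carbon-carbon double bond C9-C5. The other end, C5, carries O2, and O2 is tied to the methylene carbon C6, which stands next to C4, the inner carbon of the triple bond C4-C7. The terminal carbon of that triple bond is C7. The reaction as drawn is `N#Cc1cccc(/[CH:9]=[CH:5]/[O:2][CH2:6][C:4]#[CH:7])c1>>N#Cc1cccc([C@@H:9]([CH:7]=[C:4]=[CH2:6])[CH:5]=[O:2])c1`. The step drawn here, read from left to right, is a propargyl Claisen-type [3,3]-sigmatropic rearrangement to an allene.

In the drawing, C9-C7 forms and O2-C6 breaks. C5-O2 rises to a double bond, C9-C5 drops to a single bond, C6-C4 rises to a double bond, and C4-C7 goes from a triple to a double bond. The reacting atoms form a ring of six atoms at the transition state. C9 carries the aryl ring in the product as well, now beside the aldehyde carbon C5 and the allene end C7.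

From these structures one would expect a single cyclic transition state with no intermediate, and so a path in a single stage. The forecaster reasoned that the alkyne end would be less willing than an alkene to accept the new bond, so the barrier should sit above that of a simple aliphatic shift of this type. The forecaster expected O2-C6 to break ahead of the closing of C9-C7. It reasoned that the oxygen-carbon bond to a propargylic carbon would be weak and that both resulting fragments would be well stabilized. The forecaster judged that the transition state would be central.

Now to the calculation. The level is B3LYP-D3(BJ)/def2-SVP in the gas phase and the energies are given in electronic energy, unless something else is named; a barrier is counted from the minimum at the reactant end of the path. By bond order is meant the Wiberg bond order in the IAO basis, by charge the IAO charge.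

The bonds to watch along the path are C9-C7 and O2-C6: 2% into the stretch of the path in which the bonds change, the electronic energy at B3LYP-D3(BJ)/def2-SVP in the gas phase stands at 15.5 kcal/mol above the minimum at the reactant end of the path; C9-C7 is 2.62 Å long (bond order 0.04), O2-C6 is 1.47 Å long (0.88).

Where does the transition state lie? The transition state lies at 38% of the stretch of the path in which the bonds change. As to the character of that saddle point, the blind forecast that the transition state would be central does not hold: judged by how far the bond changes have come, the transition state is early.

Do C9-C7 and O2-C6 change together or one after the other? The forecast that O2-C6 would change before C9-C7 along the path stays open: the calculation does not settle it. The forecast that the path would run in one stage holds: along the path the bonds change in one stage.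

Two values describe the climb to the transition state. One of them is a barrier in electronic energy above the minimum at the reactant end of the path at ωB97M-V/def2-TZVP//B3LYP-D3(BJ)/def2-SVP in the gas phase that comes to 30.9 kcal/mol. The other is a barrier in electronic energy above the minimum at the reactant end of the path at B3LYP-D3(BJ)/def2-SVP in the gas phase that comes to 26.6 kcal/mol. The blind forecast of 30.0 kcal/mol for the barrier in electronic energy above the minimum at the reactant end of the path at B3LYP-D3(BJ)/def2-SVP in the gas phase came out 3.4 kcal/mol too high.

Returning to C9-C7 and O2-C6, 97% into the stretch of the path in which the bonds change, the electronic energy at B3LYP-D3(BJ)/def2-SVP in the gas phase stands at 4.2 kcal/mol below the minimum at the reactant end of the path; C9-C7 is 1.58 Å long (bond order 0.91), O2-C6 is 2.46 Å long (0.03). The point at 97% of that stretch is not the path's end: its energy stands 15.5 kcal/mol above the minimum at the product end of the path. The calculation gives a reaction energy of -19.7 kcal/mol in electronic energy between the minima at the two ends of the path at B3LYP-D3(BJ)/def2-SVP in the gas phase.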